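Question: what is the barrier of the step `CC(=O)/[CH:5]=[N+:7](/C)[O-:3].CC(C)[C:1]#[C:8]C>>CC(=O)[C@H:5]1[N:7](C)[O:3][C:1](C(C)C)=[C:8]1C`, in each kind of energy, and where does the step lead?

C5 carries an acetyl group and one hydrogen, and it is doubly bonded to N7. N7 carries a methyl group and O3, with a formal plus charge on N7 and a formal minus charge on O3. In the other molecule, a triple bond joins C1 and C8. C1 carries an isopropyl group and C8 a methyl group.

As drawn, from left to right, this step is a 1,3-dipolar cycloaddition of a nitrone to an alkyne.

Two bonds form, C5-C8 and O3-C1. C5-N7 drops to a single bond and C8-C1 drops to a double bond. The product holds a five-membered ring of C5, N7, O3, C1 and C8.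

The forecaster reasoned that the acetyl group would lower the acceptor orbital of the nitrone and make it more reactive toward a dialkyl alkyne. One would expect the isopropyl group on C1 and the methyl group on C8 to add some resistance to the approach. The forecaster argued that an alkyne would be a more demanding partner than an alkene because its triple bond was short. The forecaster reasoned that turning the pi bonds into two sigma bonds should release energy and that the new ring should cost less than those bonds return.

How high is the barrier, then? One saddle point carries several correct values, one for each kind of energy. Unless the sentence names something else, read every energy as electronic energy at ωB97M-V/def2-TZVP on geometries from B3LYP-D3(BJ)/def2-SVP in the gas phase and every barrier as measured from the separated molecules. The starting value for the step is an 11.8 kcal/mol barrier at ωB97M-V/def2-TZVP//B3LYP-D3(BJ)/def2-SVP in the gas phase, in electronic energy, above the separated molecules. The blind forecast of 17.0 kcal/mol for the barrier in electronic energy above the separated molecules at ωB97M-V/def2-TZVP//B3LYP-D3(BJ)/def2-SVP in the gas phase came out 5.2 kcal/mol too high.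

The first correction brings a 12.9 kcal/mol barrier at ωB97M-V/def2-TZVP//B3LYP-D3(BJ)/def2-SVP in the gas phase, in electronic energy with zero-point energy, above the separated molecules. Thermal terms then give a 12.2 kcal/mol barrier at ωB97M-V/def2-TZVP//B3LYP-D3(BJ)/def2-SVP in the gas phase, in enthalpy, above the separated molecules.

The free energy of activation is the gap in free energy between the saddle point and the separated reactants in their standard state, the quantity that fixes the rate of the step. Its first value here is a 27.1 kcal/mol barrier at ωB97M-V/def2-TZVP//B3LYP-D3(BJ)/def2-SVP in the gas phase, in free energy (harmonic, 1 atm), above the separated molecules. A different treatment of the low modes gives a 27.2 kcal/mol barrier at ωB97M-V/def2-TZVP//B3LYP-D3(BJ)/def2-SVP in the gas phase, in free energy (low modes after Grimme, 1 atm), above the separated molecules. A change of standard state gives a 25.2 kcal/mol barrier at ωB97M-V/def2-TZVP//B3LYP-D3(BJ)/def2-SVP in the gas phase, in free energy (harmonic, 1 M), above the separated molecules, and both changes at once give a 25.3 kcal/mol barrier at ωB97M-V/def2-TZVP//B3LYP-D3(BJ)/def2-SVP in the gas phase, in free energy (low modes after Grimme, 1 M), above the separated molecules.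

Where does the step lead? The step has a reaction energy of -41.6 kcal/mol at ωB97M-V/def2-TZVP//B3LYP-D3(BJ)/def2-SVP in the gas phase, in electronic energy, between the minima at the two ends of the path. The calculation also gives a reaction energy of -36.1 kcal/mol at B3LYP-D3(BJ)/def2-SVP in the gas phase, in electronic energy, between the minima at the two ends of the path. The two sides show a reaction energy of -50.6 kcal/mol at ωB97M-V/def2-TZVP//B3LYP-D3(BJ)/def2-SVP in the gas phase, in electronic energy, between the separate, relaxed molecules of the two sides. The blind forecast of -38.0 kcal/mol for the reaction energy in electronic energy between the separate, relaxed molecules of the two sides at ωB97M-V/def2-TZVP//B3LYP-D3(BJ)/def2-SVP in the gas phase came out 12.6 kcal/mol too high.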